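How high is the barrier of the step below, and how does that number move with the kind of energy, the level of theory and the medium?

In `O=c1o[cH:9][cH:3][cH:8][cH:2]1`, C2 stands next to the carbonyl carbon and C9 next to the ring oxygen, with C3 and C8 between them. In `C[Se][CH:7]=[CH2:6]`, C7 carries the methylselanyl group and C6 is a bare methylene end. The step is `O=c1o[cH:9][cH:3][cH:8][cH:2]1.C[Se][CH:7]=[CH2:6]>>C[Se][C@H:7]1[C@@H:2]2C(=O)O[C@@H:9]([CH:3]=[CH:8]2)[CH2:6]1`.

The step drawn here, read from left to right, is a Diels-Alder reaction of a 2-pyrone with an alkene.

C2-C7 and C9-C6 form, C7-C6 drops to a single bond and C8-C3 rises to a double bond.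

From the structures one would expect the ring to serve as a reasonably good diene, with its oxygen donating into C9 and its carbonyl withdrawing from C2. Selenium should lower the barrier a little against a plain alkene, but the alkene would still lack strong activation. Two sigma bonds replacing two pi bonds should pay off strongly, and the forecaster expected the lost stabilisation of the ring and the lactone bridge to pay part of that back.

Now the barrier itself. What follows is electronic energy at ωB97M-V/def2-TZVP on geometries from B3LYP-D3(BJ)/def2-SVP in the gas phase, with each barrier counted from the separated molecules, wherever nothing else is named. The calculation gives a barrier of 20.4 kcal/mol at ωB97M-V/def2-TZVP//B3LYP-D3(BJ)/def2-SVP in the gas phase, in electronic energy, above the separated molecules. The blind forecast of 23.0 kcal/mol for the barrier in electronic energy above the separated molecules at ωB97M-V/def2-TZVP//B3LYP-D3(BJ)/def2-SVP in the gas phase proved 2.6 kcal/mol too high.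

The kind of energy comes first. Zero-point energy enters with a barrier of 21.6 kcal/mol at ωB97M-V/def2-TZVP//B3LYP-D3(BJ)/def2-SVP in the gas phase, in electronic energy with zero-point energy, above the separated molecules. Enthalpy comes to a barrier of 21.1 kcal/mol at ωB97M-V/def2-TZVP//B3LYP-D3(BJ)/def2-SVP in the gas phase, in enthalpy, above the separated molecules. Free energy brings a barrier of 34.3 kcal/mol at ωB97M-V/def2-TZVP//B3LYP-D3(BJ)/def2-SVP in the gas phase, in free energy (harmonic, 1 atm), above the separated molecules. The treatment of the low modes brings a barrier of 35.0 kcal/mol at ωB97M-V/def2-TZVP//B3LYP-D3(BJ)/def2-SVP in the gas phase, in free energy (low modes after Grimme, 1 atm), above the separated molecules.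

The standard state of a free energy for dissolved species is the reference concentration at which each species is counted. On that footing the step has a barrier of 32.4 kcal/mol at ωB97M-V/def2-TZVP//B3LYP-D3(BJ)/def2-SVP in the gas phase, in free energy (harmonic, 1 M), above the separated molecules. Beside it stands a barrier of 33.1 kcal/mol at ωB97M-V/def2-TZVP//B3LYP-D3(BJ)/def2-SVP in the gas phase, in free energy (low modes after Grimme, 1 M), above the separated molecules.

The level of theory is the next question, and one set of structures, the saddle point and the minima on both sides as optimised at B3LYP-D3(BJ)/def2-SVP, gives a barrier in electronic energy above the separated molecules in the gas phase of 15.2 kcal/mol at B3LYP-D3(BJ)/def2-SVP, 24.5 kcal/mol at B3LYP/6-31G(d), 20.0 kcal/mol at M06-2X/def2-TZVP, 18.7 kcal/mol at ωB97X-D/def2-SVP and 20.4 kcal/mol at ωB97M-V/def2-TZVP. Taken one by one, set against B3LYP-D3(BJ)/def2-SVP, B3LYP/6-31G(d)//B3LYP-D3(BJ)/def2-SVP raises the barrier, counted from the separated molecules, by 9.3 kcal/mol; both barriers are in electronic energy in the gas phase. In the same way, set against B3LYP-D3(BJ)/def2-SVP, M06-2X/def2-TZVP//B3LYP-D3(BJ)/def2-SVP raises the barrier, counted from the separated molecules, by 4.8 kcal/mol; both barriers are in electronic energy in the gas phase. For the third, set against B3LYP-D3(BJ)/def2-SVP, ωB97X-D/def2-SVP//B3LYP-D3(BJ)/def2-SVP raises the barrier, counted from the separated molecules, by 3.5 kcal/mol; both barriers are in electronic energy in the gas phase.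

Solvent models come last. At B3LYP-D3(BJ)/def2-SVP, in electronic energy, a conductor-like polarizable continuum model of acetonitrile in place of the gas phase moves the barrier, counted from the separated molecules, by 0.5 kcal/mol: the two values count as about the same. Next, at B3LYP-D3(BJ)/def2-SVP, in electronic energy, the SMD (solvation model based on density) continuum model of acetonitrile in place of the gas phase lowers the barrier, counted from the separated molecules, by 1.3 kcal/mol. With the other solvent, at B3LYP-D3(BJ)/def2-SVP, in electronic energy, a conductor-like polarizable continuum model of toluene in place of the gas phase moves the barrier, counted from the separated molecules, by 0.2 kcal/mol: the two values count as about the same. Finally, at B3LYP-D3(BJ)/def2-SVP, in electronic energy, the SMD (solvation model based on density) continuum model of toluene in place of the gas phase moves the barrier, counted from the separated molecules, by 0.7 kcal/mol: the two values count as about the same.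

As for the far end of the path, the blind forecast of -19.0 kcal/mol for the reaction energy in electronic energy between the separate, relaxed molecules of the two sides at ωB97M-V/def2-TZVP//B3LYP-D3(BJ)/def2-SVP in the gas phase proved 11.2 kcal/mol too high. The step has a -30.2 kcal/mol reaction energy at ωB97M-V/def2-TZVP//B3LYP-D3(BJ)/def2-SVP in the gas phase, in electronic energy, between the separate, relaxed molecules of the two sides. The path has a -26.2 kcal/mol reaction energy at ωB97M-V/def2-TZVP//B3LYP-D3(BJ)/def2-SVP in the gas phase, in electronic energy, between the minima at the two ends of the path. It also has a -19.8 kcal/mol reaction energy at B3LYP-D3(BJ)/def2-SVP in the gas phase, in electronic energy, between the minima at the two ends of the path.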